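`C[C:3](=[CH2:6])/[CH:4]=[CH:1]/C.O=C[CH:2]=[CH2:7]>>C[C:3]1=[CH:4][C@H:1](C)[CH2:7][C@@H:2](C=O)[CH2:6]1`

`C[C:3](=[CH2:6])/[CH:4]=[CH:1]/C.O=[N+]([O-])[CH:2]=[CH2:7]>>C[C:3]1=[CH:4][C@H:1](C)[CH2:7][C@@H:2]([N+](=O)[O-])[CH2:6]1`

Taken from left to right as drawn, each of the two reactions is a Diels-Alder reaction.

The formyl member and the nitro member share one diene, `C[C:3](=[CH2:6])/[CH:4]=[CH:1]/C`, on the left-hand side, with the four-carbon chain C6, C3, C4, C1 and double bonds at C6-C3 and C4-C1. Its partner on that side is `[CH2:7]=[CH:2]C=O` in the formyl member and `[CH2:7]=[CH:2][N+](=O)[O-]` in the nitro member, each with a double bond at C2-C7. The right-hand side holds one molecule: `C[C:3]1=[CH:4][C@H:1](C)[CH2:7][C@@H:2](C=O)[CH2:6]1` in the formyl member and `C[C:3]1=[CH:4][C@H:1](C)[CH2:7][C@@H:2]([N+](=O)[O-])[CH2:6]1` in the nitro member, each with a six-membered ring made up of C3, C4, C1, C7, C2 and C6. Two bonds are present on the right-hand side that are absent on the left-hand side: C6-C2 forms and C1-C7 forms. C6-C3 drops to a single bond, as do C4-C1 and C2-C7, and C3-C4 rises to a double bond. The one group that is changed is the substituent on C2, a formyl group in the formyl member and a nitro group in the nitro member. On the left-hand side it is bonded directly to C2, an atom of the C2-C7 double bond. On the right-hand side it is bonded to the same atom, now a ring carbon that carries the new bond to C6.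

The structures of reactants and products were optimised once, at B3LYP-D3(BJ)/def2-SVP, and both levels use them; a reaction energy is, for both members, the difference between the separate, relaxed molecules of the two sides, left-hand side subtracted from right-hand side; gas phase and electronic energy are common to the four reaction energies; which member has the lower, that is the more negative, reaction energy is said only for differences above 1.0 kcal/mol.

For the reaction energy at M06-2X/def2-TZVP the calculation returns -42.3 kcal/mol for the formyl member and -48.2 kcal/mol for the nitro member: the nitro member is lower in reaction energy by 5.9 kcal/mol.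

The reaction energies at ωB97M-V/def2-TZVP are -44.5 kcal/mol (the formyl member) and -50.2 kcal/mol (the nitro member); the two differ by 5.7 kcal/mol, with the nitro member the lower.

The difference, the nitro member's reaction energy less the formyl member's, is itself a reaction energy: that of a formal exchange, the nitro member's reaction run forwards and the formyl member's run backwards.

Putting ωB97M-V/def2-TZVP in place of M06-2X/def2-TZVP shifts the formyl member's reaction energy by -2.2 kcal/mol and the nitro member's by -2.0 kcal/mol; the difference reads -5.9 kcal/mol at M06-2X/def2-TZVP and -5.7 kcal/mol at ωB97M-V/def2-TZVP and so changes by 0.2 kcal/mol.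

For this class the count runs over 4,009 pairs, which draw on 4,235 reactions: by size, reaction energies shift by 2.5 kcal/mol in the median and differences change by 0.2 kcal/mol; eight in ten differences change by no more than 0.4 kcal/mol; for the 2,402 pairs that can be ranked at M06-2X/def2-TZVP, the ranking at ωB97M-V/def2-TZVP is the same in 2,297, reversed in none and too close to call in 105; this pair is one of the pairs counted for the class.

In the case of one more pair from this class, the difference at ωB97M-V/def2-TZVP can be put equal to the one at M06-2X/def2-TZVP, a rule that is off by 0.4 kcal/mol or less eight times out of ten; the ranking is kept in 2,297 of 2,402 ranked pairs; single reaction energies are shifted at least twice as much, 2.5 kcal/mol against 0.2 kcal/mol in the median; the accuracy of either level is not what these counts test.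

In this pair the difference changes by 0.2 kcal/mol, within the rule's 0.4 kcal/mol; the ranking is the same both times: the nitro member lies lower at M06-2X/def2-TZVP and at ωB97M-V/def2-TZVP.

How often such an estimate holds was counted on some computed cases of the class; for further cases it may hold less often.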